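Bonds to make and break in `N#C[C:8]1=[C:11](C#N)[C@@:2]2(c3ccco3)[CH:1]=[CH:7][C@@H:6]1[CH2:5][CH2:4]2>>N#C[c:8]1[c:11](C#N)[c:2](-c2ccco2)[cH:1][cH:7][cH:6]1.[CH2:5]=[CH2:4]`: C2-C4 and C6-C5 break, and no two atoms that are unbonded on the left end up bonded on the right.

As drawn, from left to right, this step is a retro-Diels-Alder loss of an alkene from a bicyclooctadiene to an arene.

Left side, one molecule. C2 and C6 are its bridgeheads, and three two-carbon bridges join them: C11 and C8, C1 and C7, C4 and C5. C11 is the bridge carbon bound to C2, and C8 is the one bound to C6. Each of these two carries a cyano group. C1 and C7 each carry one hydrogen, with C1 on C2 and C7 on C6. C4 and C5 are methylene carbons, with C4 on C2 and C5 on C6. The bridgeheads differ in what they carry: C2 holds a furan ring, bound through the ring carbon next to the oxygen, and C6 holds one hydrogen.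

Right side, two molecules. One is ethene, made of C4 and C5, and C5-C4 rises to a double bond. The other is a benzene ring built from C2, C11, C8, C6, C7 and C1. C2, C11 and C8 are its three neighbouring substituted carbons, with the furan ring at one end of that run. C6, C7 and C1 are its three carbons with hydrogen. In the left structure C11-C8 and C7-C1 are drawn double, and C2-C11, C2-C1, C8-C6 and C6-C7 are drawn single. On the right all six are bonds of the benzene ring. C2 starts with four carbon neighbours and ends with three, and C6 goes from three carbon neighbours to two.

One set of geometries, optimised at B3LYP-D3(BJ)/def2-SVP, serves both levels; a reaction energy is the difference between the separate, relaxed molecules of the two sides; the energies are electronic, in the gas phase.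

This step's reaction energy is -3.1 kcal/mol at B3LYP-D3(BJ)/def2-SVP and 2.8 kcal/mol at ωB97M-V/def2-TZVP; the shift is +5.9 kcal/mol; the two levels give the reaction energy opposite signs.

Among the 149 steps counted for this class, the shift has its median at +3.6 kcal/mol; +2.4 kcal/mol to +5.3 kcal/mol holds eight of ten; this step, one of those counted, lies over that span.

As to a further step of the class, the estimate of the reaction energy at ωB97M-V/def2-TZVP is the value at B3LYP-D3(BJ)/def2-SVP plus 3.6 kcal/mol, with a margin of 1.7 kcal/mol, that span's farthest reach from its median; what the margin covers is the shift's spread among the counted steps, not the error of either level.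

Applied to this step, the rule turns -3.1 kcal/mol into 0.5 kcal/mol (plus 3.6 kcal/mol), where ωB97M-V/def2-TZVP gives 2.8 kcal/mol; the difference, 2.3 kcal/mol, is outside the margin.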